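A: Start with the drawing, `C/[CH:7]=[C:2](/C)C[CH:3](O)[CH:1]=O`. C3 carries a hydroxyl group and the formyl carbon C1. One methylene group separates C3 from C2. C2 bears a methyl group and is doubly bonded to C7, which has a methyl group and a hydrogen of its own.

B: And the product?

A: `C[CH:7]([CH:1]=O)[C:2]1(C)C[CH:3]1O`. The formyl carbon now sits on C7. C3, the methylene carbon and C2 make up a three-membered ring, with the hydroxyl group still on C3.

B: Then the bookkeeping is short. C3-C1 breaks. C1-C7 forms. C3-C2 forms, and that closes the small ring. C2-C7 drops to a single bond. The reacting atoms C1, C3, C2 and C7 form a ring of four atoms at the transition state.

A: Before any number, the reasoning from structure alone. The forecaster reasoned that a neutral molecule with no catalyst should pay for parting a carbon-carbon single bond while a small ring is built, and it expected a costly barrier on that ground.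

B: What about the sequence?

A: The forecaster argued that the hydroxyl group could support positive character on C3 and, probably mistakenly, that the carbonyl could support negative character on C1, which is the electrophilic carbonyl carbon itself and normally a poor site for negative charge. It reasoned that C3-C1 should therefore loosen before C3-C2 closes. The ring closure was expected to trail the migration, so the forecaster pictured a path in two stages through a single saddle point.

B: And the place of that saddle point?

A: The forecaster thought that breaking and making would be roughly balanced there, so it expected a central transition state.

B: Fine. Conventions, then the path.

A: For the energies, the level is B3LYP-D3(BJ)/def2-SVP in the gas phase and the energies are given in electronic energy, unless something else is named; a barrier is counted from the minimum at the reactant end of the path. For the bonds, by bond order is meant the Wiberg bond order in the IAO basis, by charge the IAO charge.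

B: Take a point on the way up. Where does the formyl carbon stand between its old partner C3 and its new partner C7?

A: In the calculation, 25% into the stretch of the path in which the bonds change, the electronic energy at B3LYP-D3(BJ)/def2-SVP in the gas phase stands at 43.1 kcal/mol above the minimum at the reactant end of the path; C3-C2 is 2.21 Å long (bond order 0.03), C1-C7 is 1.92 Å long (0.38), C3-C1 is 1.66 Å long (0.87).

B: Now the top. How high is it?

A: The path's summit corresponds to a barrier in electronic energy above the minimum at the reactant end of the path at B3LYP-D3(BJ)/def2-SVP in the gas phase that comes to 58.2 kcal/mol. A single-point energy on the same geometry yields a barrier in electronic energy above the minimum at the reactant end of the path at ωB97M-V/def2-TZVP//B3LYP-D3(BJ)/def2-SVP in the gas phase that comes to 61.5 kcal/mol.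

B: So, on the height: the blind forecast of 42.0 kcal/mol for the barrier in electronic energy above the minimum at the reactant end of the path at B3LYP-D3(BJ)/def2-SVP in the gas phase lies 16.2 kcal/mol under the calculated value.

A: As to where the summit lies, the transition state comes at 44% of the stretch of the path in which the bonds change. The blind forecast that the transition state would be central holds: judged by how far the bond changes have come, the transition state is central.

B: Look just beyond it. What do the three bonds around C1, C3 and C2 look like there?

A: The computed geometry answers: 51% into the stretch of the path in which the bonds change, the electronic energy at B3LYP-D3(BJ)/def2-SVP in the gas phase stands at 55.8 kcal/mol above the minimum at the reactant end of the path; C3-C2 is 2.07 Å long (bond order 0.32), C1-C7 is 1.58 Å long (0.86), C3-C1 is 2.05 Å long (0.43).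

B: Which bond moves ahead of which?

A: Two statements can be made. Along the path C1-C7 changes before C3-C1. Likewise, along the path C1-C7 changes before C3-C2.

B: That leaves the pair that the forecaster had ranked.

A: For that pair, the blind forecast that C3-C1 would change before C3-C2 along the path has the numbers leaning its way: they put C3-C1 ahead, though not by enough on every measure for a firm call.

B: And the number of stages?

A: Regarding the profile as a whole, the forecast that the path would run in two stages does not hold: the path runs in one stage.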